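In `COC(=O)Oc1ccccc1-[c:5]1[n:6][n:4][n:1](C)[n:9]1>>COC(=O)Oc1ccccc1[C:5]#[N+:9][N-:1]C.[N:6]#[N:4]`, the ring carbon C5 carries a benzene ring and the ring nitrogen N1 carries a methyl group, while N4, N6 and N9 carry no substituent. The step drawn here, read from left to right, is a loss of dinitrogen from a 2,5-disubstituted tetrazole to a nitrile imine. The tetrazole ring of the reactant has five members, one carbon and four nitrogens. Going round it from C5, the atoms run N6, N4, N1, N9 and back to C5. N1 therefore stands between N4 and N9, and C5 stands between N6 and N9. On the benzene ring, the carbon next to the one bonded to C5 bears an oxygen. This oxygen belongs to a methyl carbonate group: it is bonded to a carbonyl carbon, which also carries a methoxy group. No bond of this carbonate group or of the benzene ring changes in the step, and the reactant as drawn has no formal charges. Two bonds of the tetrazole ring break: C5-N6 and N1-N4. They lie on either side of the pair N4 and N6, which leaves as a separate molecule, `[N:6]#[N:4]`, with N4-N6 drawn as a triple bond. The remainder is the open chain `C[N-:1][N+:9]#[C:5]c1ccccc1OC(=O)OC`, where C5 still bears the benzene ring and C5-N9 is drawn as a triple bond. N9 stays bonded to N1 and bears a formal positive charge, while N1 keeps its methyl group and bears a formal negative charge.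

Barriers from the reactant at its lowest located minimum, in electronic energy, in the gas phase, on geometries optimised at B3LYP-D3(BJ)/def2-SVP. This step's barrier reads 43.0 kcal/mol at B3LYP-D3(BJ)/def2-SVP and 40.2 kcal/mol at B3LYP-D3(BJ)/def2-TZVP, a move by -2.8 kcal/mol. Among the 171 steps of its class computed alike the median move is -3.5 kcal/mol; between -3.8 kcal/mol and -3.1 kcal/mol lie eight of ten: this step lies over the upper end of that span. What to allow for on a next step of this class computed alike: 0.4 kcal/mol around the barrier at B3LYP-D3(BJ)/def2-SVP with the class's median added, as in eight of ten or more of these steps. On this step itself 43.0 kcal/mol with the median added gives 39.5 kcal/mol, 0.7 kcal/mol from the 40.2 kcal/mol at B3LYP-D3(BJ)/def2-TZVP: outside that allowance; with nothing added the two barriers lie 2.8 kcal/mol apart; this step is itself among the 171 steps counted.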